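`CC/[CH:6]=[C:1](\F)[CH+][CH:7]=[CH2:9]`

An ethyl group sits on C6 and a fluorine atom on C1, the carbon next to it, while C9 is a methylene end and C7 carries one hydrogen: `CC/[CH:6]=[C:1](\F)[CH+][CH:7]=[CH2:9]>>CC[C@H:6]1[CH2:9][CH+:7]C=[C:1]1F`. As drawn, from left to right, this step is a 4 pi electrocyclic ring closure of a pentadienyl cation. The reactant is an open cation of seven carbons, five of them in an unbranched chain that runs C6, C1, an unlabelled carbon, C7, C9, and two of them in the ethyl group on C6. Two carbon-carbon double bonds stand in that chain as drawn, C1-C6 at one side and C9-C7 at the other, and the formal positive charge stands on the unlabelled carbon between them, which carries one hydrogen. C1 is bonded to both the fluorine atom and that charged carbon. The two ends of the chain, C6 and C9, are the atoms that meet: C9-C6 forms, and it is the one new bond of the step. Nothing breaks in this step. C9-C7 drops to a single bond, and C1-C6 drops to a single bond. The product is a ring of five carbons, closed through C9-C6, with the ethyl group outside it. In that ring C6 now bears the ethyl group and one hydrogen and is drawn as a stereocentre, C9 is a methylene group between C6 and C7, and C7 bears the formal positive charge. A double bond joins C1, still bearing fluorine, to the unlabelled carbon. Electronic energies in the gas phase, barriers from the reactant at its lowest located minimum; both levels on geometries from B3LYP-D3(BJ)/def2-SVP. -2.3 kcal/mol: by so much this step's barrier moves from B3LYP/def2-SVP, 16.6 kcal/mol, to B3LYP-D3(BJ)/def2-SVP, 14.3 kcal/mol. That move has a median of -1.2 kcal/mol in its class (87 steps computed alike) and runs from -2.3 kcal/mol to -0.2 kcal/mol in eight of ten: this step lies at the lower edge of that span. A next step of this class computed alike: its barrier at B3LYP/def2-SVP plus the class's median, give or take 1.1 kcal/mol, is what to expect at B3LYP-D3(BJ)/def2-SVP: it held in eight of ten or more of these steps. This step's own sum, 15.4 kcal/mol, misses its barrier at B3LYP-D3(BJ)/def2-SVP by 1.1 kcal/mol: within the allowance; with nothing added the two barriers lie 2.3 kcal/mol apart; this step is itself among the 87 steps counted.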